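In `C[C:2](N)=[CH2:3]`, C2 carries an amino group and a methyl group, and a double bond joins it to the methylene end C3. In `C[C:8](=[CH2:5])[CH3:7]`, C8 carries a methyl group, a double bond joins it to the methylene end C5, and a single bond joins it to C7, a second methyl carbon that holds the hydrogen H7. The only nitrogen of the two molecules stands on C2. The reaction is `C[C:8](=[CH2:5])[CH3:7].C[C:2](N)=[CH2:3]>>C[C:2](N)([CH3:3])[CH2:5][C:8](C)=[CH2:7]`.

Two bonds form: C2-C5 links the two molecules, and C3-H7 appears at the methylene end C3. One bond breaks, C7-H7, as H7 passes from C7 to C3. C2-C3 and C8-C5 each drop to a single bond, and C7-C8 rises to a double bond. In the product, C3 is a methyl group on C2, and C5 is a methylene link between C2 and C8. At the saddle point of this step, the reacting atoms form a ring of six atoms.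

That saddle point and the minima on both sides were optimised at B3LYP-D3(BJ)/def2-SVP, and each further level is a single point on those geometries. What does the barrier of this step amount to at the level of the geometry, and how far does the number differ at each single point? What part does the dispersion term play in it?

The level is B3LYP-D3(BJ)/def2-SVP in the gas phase and the energies are given in electronic energy, unless something else is named; a barrier is counted from the separated molecules. The shifts come before the barriers themselves. For the dispersion term, at B3LYP-D3(BJ)/def2-SVP, in electronic energy, the D3(BJ) dispersion term lowers the barrier, counted from the separated molecules, by 8.1 kcal/mol. For the next single point, set against B3LYP-D3(BJ)/def2-SVP, M06-2X/def2-TZVP//B3LYP-D3(BJ)/def2-SVP raises the barrier, counted from the separated molecules, by 8.3 kcal/mol, both in electronic energy in the gas phase. For the last of them, set against B3LYP-D3(BJ)/def2-SVP, ωB97M-V/def2-TZVP//B3LYP-D3(BJ)/def2-SVP raises the barrier, counted from the separated molecules, by 9.4 kcal/mol, both in electronic energy in the gas phase.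

For this one saddle point, the barrier in electronic energy above the separated molecules in the gas phase, always with the saddle point and the minima on both sides as optimised at B3LYP-D3(BJ)/def2-SVP, comes to 31.8 kcal/mol at B3LYP-D3(BJ)/def2-SVP, 39.9 kcal/mol at B3LYP/def2-SVP, 40.2 kcal/mol at M06-2X/def2-TZVP and 41.3 kcal/mol at ωB97M-V/def2-TZVP.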